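Student: How high is the barrier when these two molecules swap two hydrogens across a ring, and how close can one get to it from the drawings alone?

Let us start with what the forecaster could see and what it was denied. It had the drawn structures, the list of bonds that change, the method and the medium. It had no energy, no length and no bond order from the calculation. The whole step is `O[CH2:9][CH3:4].CC=[C:2]=[NH:8]>>O[CH:9]=[CH2:4].C/C=[CH:2]\[NH2:8]`. To fix the names, partner A is `[CH3:4][CH2:9]O`, which bears H9, C4, H4 and C9, and partner B is `CC=[C:2]=[NH:8]`, which bears C2 and N8. Read from the drawing, C2-H9 forms and N8-H4 forms, while C9-H9 breaks and C4-H4 breaks. The reacting atoms close a ring of six atoms at the transition state.

Now the reasoning. The forecaster reasoned that H9 would leave its oxygen-bearing carbon with some hydride character and go to the electrophilic carbon of the cumulated system. It thought that H4 would travel to the nitrogen as something closer to a proton. The forecaster judged the hydrogen-giving molecule to be the weak point, since H4 should come off an unactivated methyl carbon and H9 should be only mildly loosened by the hydroxyl group. Two carbon-hydrogen bonds would have to give way at once, so the forecaster expected a very costly climb. It assumed that the two sides of the equation would be close in energy, so the saddle point should be central. The forecaster thought the nitrogen to be the stronger base, so N8-H4 should be the shorter of the two new contacts.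

Then comes the optimised geometry. For the transfer to carbon, the saddle point has C2-H9 at 1.24 Å at the transition state. On that distance, the forecast of 1.42 Å for C2-H9 came out 0.18 Å too long. The other new contact appears as N8-H4 at 1.51 Å. The forecast of 1.33 Å for N8-H4 came out 0.18 Å too short. On the side of the bonds being given up, C9-H9 at the transition state, 1.49 Å, is longer than C4-H4, 1.24 Å.

Lengths say one thing, bond orders say how far each bond has come. A word on definitions: bond orders are Wiberg bond orders in the IAO basis and charges are IAO charges, at B3LYP-D3(BJ)/def2-SVP. For the hydrogen bound for carbon, C2-H9 stands at 62% of its change in bond order at the transition state, and C9-H9 stands at 63% of its change in bond order. For the hydrogen bound for nitrogen, N8-H4 stands at 33% of its change in bond order, and C4-H4 stands at 34% of its change in bond order. Over the whole set, the four forming and breaking bonds have made 48% of their change in bond order on average. As to where the saddle point lies on the path, the blind forecast that the transition state would be central holds: this is a central transition state.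

Finally your actual question, the height. The convention for energies: barriers are counted from the complex of the two partners; unless something else is named they are given in electronic energy, in the gas phase, at ωB97M-V/def2-TZVP//B3LYP-D3(BJ)/def2-SVP. Between the ends of the path the calculation finds a -9.3 kcal/mol reaction energy in electronic energy between the minima at the two ends of the path at ωB97M-V/def2-TZVP//B3LYP-D3(BJ)/def2-SVP in the gas phase. At this level and between these minima, the step is more downhill than the forecaster assumed in taking the two sides to be close in energy. A second functional on the same geometries yields a barrier in electronic energy above the complex of the two partners at M06-2X/def2-TZVP//B3LYP-D3(BJ)/def2-SVP in the gas phase that comes to 54.3 kcal/mol. The reference method arrives at a barrier in electronic energy above the complex of the two partners at ωB97M-V/def2-TZVP//B3LYP-D3(BJ)/def2-SVP in the gas phase that comes to 54.0 kcal/mol. For the height, the blind forecast of 52.0 kcal/mol for the barrier in electronic energy above the complex of the two partners at ωB97M-V/def2-TZVP//B3LYP-D3(BJ)/def2-SVP in the gas phase came out 2.0 kcal/mol too low, which counts as a hit.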